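Start with what you can see in the drawing. In `CC(=O)[CH:9]=[N+:4]=[N-:1]` an acetyl group and a hydrogen sit on C9, and C9 is joined through N4 to the terminal N1. Its partner `C[C:3]#[C:5]c1ccco1` has a triple bond between C3 and C5, with a methyl group on C3 and a furyl ring on C5.

So what can happen when these two meet? C9 and N1 are the two ends of the diazo unit, C3 and C5 are the two ends of the triple bond, and you can pair them in two ways. Here is path 2: `CC(=O)[CH:9]=[N+:4]=[N-:1].C[C:3]#[C:5]c1ccco1>>CC(=O)[C@H:9]1[N:4]=[N:1][C:3](C)=[C:5]1c1ccco1`. C9-C5 forms and N1-C3 forms, and the furyl ring sits on the carbon joined to C9. Here is path 1: `CC(=O)[CH:9]=[N+:4]=[N-:1].C[C:3]#[C:5]c1ccco1>>CC(=O)[C@H:9]1[N:4]=[N:1][C:5](c2ccco2)=[C:3]1C`. Now C9-C3 forms and N1-C5 forms, and the furyl ring sits on the carbon joined to N1. Either way a ring of five atoms closes, made of C9, N4, N1, C3 and C5, the C3-C5 triple bond becomes a double bond, and C9-N4 drops to a single bond.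

Which pairing would you pick from the drawing alone? The forecaster reasoned that C9 would be the nucleophilic end of the diazo unit. The forecaster argued that the furyl ring would polarise the triple bond and make C3 the site for attack by C9. The forecaster thought that C5 would be the place where the ring could spread any charge that developed. It reasoned that C9 and its acetyl group should stay clear of the furyl-bearing C5. The forecaster expected that path 1 would have the lower barrier.

For the energies, the setting, unless another is named: electronic energy, ωB97M-V/def2-TZVP//B3LYP-D3(BJ)/def2-SVP, the gas phase, with a barrier measured from the separated molecules. On the two barriers, the blind forecast that path 1 would have the lower barrier does not hold: the barrier in electronic energy above the separated molecules at ωB97M-V/def2-TZVP//B3LYP-D3(BJ)/def2-SVP in the gas phase on path 1, 19.4 kcal/mol, and that on path 2, 19.0 kcal/mol, are about the same.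

What do the two transition states look like? On both paths the reacting atoms form a ring of five atoms at the transition state, and both transition states are s-trans, with the carbonyl oxygen on the side of its bond to C9 away from the double bond C9-N4. You also need to know how far the new bonds have come, and by bond order is meant the Wiberg bond order in the IAO basis, by charge the IAO charge, at B3LYP-D3(BJ)/def2-SVP.

Take path 1, where C9 meets C3. In the calculation, C9-C3 stands at 31% of its change in bond order at the transition state of path 1, and N1-C5 stands at 26% of its change in bond order. And path 2, where C9 meets C5? There, C9-C5 stands at 29% of its change in bond order at the transition state of path 2, and N1-C3 stands at 27% of its change in bond order. Where does that place these saddle points along the way? The transition state is early in both paths.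

Now put the two computed barriers side by side. The barrier in electronic energy above the separated molecules at ωB97M-V/def2-TZVP//B3LYP-D3(BJ)/def2-SVP in the gas phase of path 2 and that of path 1 lie 0.4 kcal/mol apart, which counts as about the same. Path 2 and path 1 lie too close to name a winner.

How is charge shared out at these transition states? Look at the carbon end of the diazo unit: the charge on C9 at the transition state of path 1, -0.17 e, and that at the transition state of path 2, -0.17 e, are about the same. At the nitrogen end, the charge on N1 at the transition state of path 2, -0.08 e, is more negative than that at the transition state of path 1, -0.04 e. And the two carbons of the alkyne? Path 1 has C3 with a charge of -0.04 e at the transition state of path 1 and C5 with a charge of -0.11 e. Path 2 has C3 with a charge of -0.04 e at the transition state of path 2 and C5 with a charge of -0.10 e.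

What about the two products, each with its five-membered ring? The reaction energy in electronic energy between the separate, relaxed molecules of the two sides at ωB97M-V/def2-TZVP//B3LYP-D3(BJ)/def2-SVP in the gas phase on path 1, -50.4 kcal/mol, is higher than that on path 2, -51.6 kcal/mol.

Finally, go back to the barriers and read them at the level of the geometries: the barrier in electronic energy above the separated molecules at B3LYP-D3(BJ)/def2-SVP in the gas phase on path 1, 15.6 kcal/mol, and that on path 2, 15.2 kcal/mol, are about the same.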